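`C[C:2](C)=[C:8]=O.C[C:6]#[C:4]c1ccoc1`

Which bonds change when this ketene meets this alkyne, and how high is the barrier for that step?

Start with the bonds that have to be made, C2-C6 and C8-C4, in the reaction as drawn: `C[C:2](C)=[C:8]=O.C[C:6]#[C:4]c1ccoc1>>C[C:2]1(C)[C:8](=O)[C:4](c2ccoc2)=[C:6]1C`. The step drawn here, read from left to right, is a [2+2] cycloaddition of a ketene with an alkyne to a cyclobutenone.

Let us take the two molecules one at a time, and keep your eye on the labels. The left-hand molecule is the ketene. Its chain of three atoms runs from C2 through C8 to oxygen, with a double bond at each link. C2 carries two methyl groups, and C8 has no substituent beyond C2 and the oxygen. The right-hand molecule is the alkyne, with its triple bond between C4 and C6. C6 carries one methyl group. C4 carries a furan ring, a five-membered ring with one oxygen, attached through a ring carbon that has no bond to that ring oxygen.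

Now pair the atoms. C2, the dimethyl end of the ketene, joins C6, the methyl end of the alkyne, and C2-C6 forms. C8, the middle carbon of the ketene, joins C4, the alkyne carbon that bears the furan ring, and C8-C4 forms. As for bonds to be broken, the drawing shows none outright. C2-C8 drops to a single bond, and C4-C6 drops to a double bond. The carbon-oxygen double bond stays as drawn, and the furan ring stays intact.

The product holds a new four-membered ring of C2, C8, C4 and C6. In it, C8 is a carbonyl carbon, C2 keeps both methyl groups, and the ring double bond joins C4, with its furan ring, to C6, with its methyl group.

Barriers from the separated molecules, in electronic energy, in the gas phase, on geometries optimised at B3LYP-D3(BJ)/def2-SVP. The barrier of this step: 26.8 kcal/mol at B3LYP/def2-SVP; 18.7 kcal/mol at B3LYP-D3(BJ)/def2-SVP; the move, -8.1 kcal/mol. The 33 steps of its class computed alike show -6.1 kcal/mol in the median for that change, eight of ten between -8.1 kcal/mol and -4.7 kcal/mol: this step lies at the lower edge of that span. For a next step of this class computed alike: add the class's median to the barrier at B3LYP/def2-SVP and allow for 2.0 kcal/mol: in eight of ten or more of these steps the sum lay that near the barrier at B3LYP-D3(BJ)/def2-SVP. For this step the sum is 20.7 kcal/mol and the barrier at B3LYP-D3(BJ)/def2-SVP 18.7 kcal/mol: 2.0 kcal/mol apart, within the allowance; with nothing added the two barriers lie 8.1 kcal/mol apart; this step is itself among the 33 steps counted.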